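Question: following the path of `CCC(=O)[N-:9][N+:2](C)=[CH2:6].COC(=O)[CH:5]=[CH2:1]>>CCC(=O)[N:9]1[N:2](C)[CH2:6][C@H:5](C(=O)OC)[CH2:1]1` from the reactant end to the product end, where does the transition state lie, how far have the bond changes come there, and how high is the barrier?

As drawn, from left to right, this step is a 1,3-dipolar cycloaddition of an azomethine imine to an alkene.

At the reactant end there are two separate molecules. The first is `CCC(=O)[N-:9][N+:2](C)=[CH2:6]`. Its reacting chain of three heavy atoms runs N9, N2, C6: N9 carries the formal negative charge and the propanoyl group, N2 carries the formal positive charge and a methyl group, and C6 is a methylene end joined to N2 by a double bond. The second molecule is `COC(=O)[CH:5]=[CH2:1]`. In it C5 carries the methoxycarbonyl group and is joined by a double bond to C1, the other methylene end.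

Now read the product as drawn, `CCC(=O)[N:9]1[N:2](C)[CH2:6][C@H:5](C(=O)OC)[CH2:1]1`. Two new bonds form, C6-C5 and N9-C1. C6-N2 drops to a single bond, and C5-C1 drops to a single bond. The drawn product holds a five-membered ring and carries no formal charges. N9 keeps the propanoyl group, N2 keeps the methyl group, and C5 keeps the methoxycarbonyl group. The transition state on this path has the exo shape, and it is s-cis at the carbonyl group on C5.

For all that comes next, the level is B3LYP-D3(BJ)/def2-SVP in the gas phase, the energies are given in electronic energy and a barrier is counted from the complex of the two partners, unless something else is named. Here the bond orders are of Wiberg's kind, in the IAO basis.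

The atoms to look at are C6 with C5 and N9 with C1. 1% into the stretch of the path in which the bonds change, the electronic energy at B3LYP-D3(BJ)/def2-SVP in the gas phase stands at 1.9 kcal/mol above the complex of the two partners; C6-C5 is 2.88 Å long (bond order 0.06), N9-C1 is 2.53 Å long (0.11).

Where on the path does the transition state lie? The transition state is reached at 42% of the stretch of the path in which the bonds change.

How high is the barrier at that point? The calculation gives a barrier of 4.7 kcal/mol above the complex of the two partners, in electronic energy at B3LYP-D3(BJ)/def2-SVP in the gas phase. Beside it stands a barrier of 7.3 kcal/mol above the complex of the two partners, in electronic energy at ωB97M-V/def2-TZVP//B3LYP-D3(BJ)/def2-SVP in the gas phase.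

How far have the bond changes come at the transition state? Judged by how far the bond changes have come at the transition state, 29% on average (under 40% early, over 60% late), the transition state is early; the per cent of the stretch says where it lies on the way, which is another measure.

The path runs in one stage.

Look now at the same two pairs, C6 with C5 and N9 with C1, the atoms that close the ring. 100% into the stretch of the path in which the bonds change, the electronic energy at B3LYP-D3(BJ)/def2-SVP in the gas phase stands at 30.6 kcal/mol below the complex of the two partners; C6-C5 is 1.65 Å long (bond order 0.89), N9-C1 is 1.55 Å long (0.93).

At 100% of that stretch the path is not yet at its end: the energy there lies 7.4 kcal/mol above the minimum at the product end of the path. The step has a -38.0 kcal/mol reaction energy between the minima at the two ends of the path, in electronic energy at B3LYP-D3(BJ)/def2-SVP in the gas phase.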